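In `[CH:1]#[CH:7].COC(=O)C[S:2][OH:6]>>COC(=O)C[S@:2]([CH:7]=[CH2:1])=[O:6]`, what does the transfer of one hydrogen from oxygen to carbon, joined to a new carbon-sulfur bond, look like at the saddle point, and what does the passage cost?

As drawn, from left to right, this step is a syn addition of a sulfenic acid to an alkyne over five centres, giving the vinyl sulfoxide.

Partner A is `[CH:1]#[CH:7]`, which bears C1 and C7, and partner B is `COC(=O)C[S:2][OH:6]`, which bears S2, H6 and O6. In partner A, C1 and C7 are joined by a triple bond, and each carries one hydrogen. In partner B, S2 carries O6 and a methylene group that leads to the ester group, and O6 carries H6. Reading across the arrow, two bonds form, C1-H6 and C7-S2, and one breaks, O6-H6. The link between C1 and C7 is a double bond in the product, and O6 stays on S2, with S2-O6 going from a single to a double bond as drawn. Three questions are open. How far has each of these bonds come at the saddle point? Which partner gives electrons? How high is the climb?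

The optimised saddle point has a single imaginary frequency of 962i cm-1 and 1.44 Å for C1-H6 and 2.38 Å for C7-S2 and 1.17 Å for O6-H6 at the transition state. Against these stand an O6-H6 distance of 0.98 Å at the reactant end of the path, a C1-H6 distance of 1.09 Å at the product end of the path and a C7-S2 distance of 1.81 Å.

To put the progress in numbers: the bond orders are of Wiberg's kind, in the IAO basis and the charges are IAO charges, at B3LYP-D3(BJ)/def2-SVP. On average the three forming and breaking bonds stand at 40% of their change in bond order at the transition state, and the saddle point is central. O6-H6 and C1-H6 are about equally far along at the transition state. C7-S2 stands at 44% of its change in bond order at the transition state. Along the path the bonds change in one stage.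

What moves in the imaginary mode? C1-H6 makes up 53% of the stretching of the three forming and breaking bonds in the imaginary mode, and O6-H6 makes up 46% of the stretching of the three forming and breaking bonds in the imaginary mode.

Now the flow of electrons. Partner B has given up 0.15 e of charge at the transition state, and partner A has taken up 0.15 e of charge at the transition state. On the frontier orbitals, the gap from the HOMO of partner A to the LUMO of partner B at B3LYP-D3(BJ)/def2-SVP, 7.5 eV, is larger than the gap from the HOMO of partner B to the LUMO of partner A at B3LYP-D3(BJ)/def2-SVP, 7.1 eV.

For the energies, the level is ωB97M-V/def2-TZVP//B3LYP-D3(BJ)/def2-SVP in the gas phase, the energies are given in electronic energy and a barrier is counted from the separated molecules, unless something else is named. What does it take to bend each partner into its shape at the saddle point? The electronic distortion energy of partner B at B3LYP-D3(BJ)/def2-SVP in the gas phase, 23.1 kcal/mol, is larger than that of partner A, 17.6 kcal/mol. Set against this cost is an electronic interaction energy of -30.4 kcal/mol between the two distorted partners at the transition state at B3LYP-D3(BJ)/def2-SVP in the gas phase.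

For the height of the saddle point itself, the calculation gives a 16.0 kcal/mol barrier at ωB97M-V/def2-TZVP//B3LYP-D3(BJ)/def2-SVP in the gas phase, in electronic energy, above the separated molecules. The step ends with a reaction energy of -28.7 kcal/mol at ωB97M-V/def2-TZVP//B3LYP-D3(BJ)/def2-SVP in the gas phase, in electronic energy, between the separate, relaxed molecules of the two sides.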